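`CO[C:3]1=[N:4][C@H:8](C2OCCO2)[CH2:2]1>>CO[C:3](/[N:4]=[CH:8]/C1OCCO1)=[CH2:2]`

`CCO[C@H:8]1[CH2:2][C:3](OC)=[N:4]1>>CCO/[CH:8]=[N:4]/[C:3](OC)=[CH2:2]`

One class holds both reactions shown: taken from left to right as drawn, either one is a four-electron ring opening of a 1-azetine.

Same in both members: the left-hand side is a four-membered ring of C2, C3, N4 and C8 with a methoxy group on C3, and the right-hand side has that ring opened to a chain running C2, C3, N4, C8. Note to self, the bond that goes is the one between the two ring carbons C2 and C8: C2-C8 breaks. On the right-hand side, C2-C3 rises to a double bond, N4-C8 rises to a double bond, and C3-N4 drops to a single bond. That holds for both members, atom for atom.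

The one group that is changed is the substituent on C8. In the 1,3-dioxolan-2-yl member it is a five-membered ring with two oxygens, attached to C8 through the ring carbon between those oxygens. In the ethoxy member it is an ethyl chain attached to C8 through oxygen. C8 is itself an atom whose bonds change, and the group stands directly on it on both sides: on the left-hand side at the ring carbon bonded to N4 and C2, on the right-hand side at the chain end double-bonded to N4.

Right-hand side less left-hand side, taken between the reactant and the product, each at its lowest located minimum: that is either member's reaction energy; a difference of 1.0 kcal/mol or less is too close to call; above that, the lower reaction energy is the more negative or less positive one; the four numbers rest on the structures optimised at B3LYP-D3(BJ)/def2-SVP, on which the harmonic frequencies are computed at the same level; the reaction energies compared come from the single level B3LYP-D3(BJ)/def2-SVP, for the gas phase; in the free energies the temperature is 298.15 K and each molecule is an ideal gas at 1 atm.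

In electronic energy the reaction energy of the 1,3-dioxolan-2-yl member is 4.5 kcal/mol and that of the ethoxy member -10.9 kcal/mol; the difference comes to 15.4 kcal/mol, and the lower value belongs to the ethoxy member.

The 1,3-dioxolan-2-yl member's reaction energy in free energy amounts to 2.5 kcal/mol, the ethoxy member's to -11.9 kcal/mol; the ethoxy member's reaction energy is the lower of the two, by 14.4 kcal/mol.

Run the ethoxy member's reaction forwards and the 1,3-dioxolan-2-yl member's backwards, on paper: the energy of that exchange is the ethoxy member's reaction energy less the 1,3-dioxolan-2-yl member's.

The shifts from electronic energy to free energy are -2.0 kcal/mol (the 1,3-dioxolan-2-yl member) and -1.0 kcal/mol (the ethoxy member); the difference reads -15.4 kcal/mol in electronic energy and -14.4 kcal/mol in free energy and so changes by 1.0 kcal/mol.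

In this class, where 313 pairs of 264 reactions are counted, the median sizes are 1.5 kcal/mol for the shift of a reaction energy and 0.4 kcal/mol for the change of a difference; in eight pairs out of ten the change stays at 1.0 kcal/mol or less; for the 232 pairs that can be ranked in electronic energy, the ranking in free energy is the same in 198, reversed in none and too close to call in 34; that count includes this pair.

If the pair is a new one of this class, the difference in free energy can be put equal to the one in electronic energy, a rule that is off by 1.0 kcal/mol or less eight times out of ten; the ranking is kept in 198 of 232 ranked pairs; the 0.4 kcal/mol of a difference compares with 1.5 kcal/mol for a reaction energy on its own: at least double; what is measured is the change of the kind of energy, not the error of the harmonic treatment.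

In this pair the difference changes by 1.0 kcal/mol, within the rule's 1.0 kcal/mol; in electronic energy as in free energy, the lower reaction energy belongs to the ethoxy member.

How often such an estimate holds was counted on some computed cases of the class; for further cases it may hold less often.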